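The alkyne `[CH:8]#[C:6]c1ncco1` carries the oxazol-2-yl group on C6 and a hydrogen on C8, and the diazomethane `[CH2:7]=[N+:9]=[N-:5]` offers C7 at one end and N5 at the other, with N9 in the middle. The reaction as drawn is `[CH2:7]=[N+:9]=[N-:5].c1coc([C:6]#[CH:8])n1>>c1coc([C:6]2=[CH:8][N:5]=[N:9][CH2:7]2)n1`. Two bonds form, C7-C6 and N5-C8, and a ring of five atoms closes. The alkyne of the second member, `[CH:8]#[C:6]c1ccc(C(=O)OC)cc1`, has a 4-(methoxycarbonyl)phenyl group on C6 in place of the oxazol-2-yl group. The one change sits directly on a reacting atom, C6, which gains a bond. In the oxazol-2-yl group the attachment carbon stands between a ring nitrogen and a ring oxygen; in the other group an ester stands at the para position of a benzene ring.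

The forecaster reasoned that the oxazol-2-yl ring would pull on the alkyne directly through that attachment carbon. It argued that the ester would reach the alkyne only by a long relay through the benzene ring. It also pictured the five-membered ring as the smaller group beside C6, and it judged that both points ran the same way. The forecaster expected the oxazol-2-yl member to have the lower barrier. It reasoned that neither group would be a strong acceptor directly on the alkyne, and it expected the gap to stay narrow.

Unless something else is named, an energy here is an electronic energy at ωB97M-V/def2-TZVP on geometries from B3LYP-D3(BJ)/def2-SVP in the gas phase and a barrier is counted from the separated molecules. The blind forecast that the oxazol-2-yl member would have the lower barrier holds: the barrier in electronic energy above the separated molecules at ωB97M-V/def2-TZVP//B3LYP-D3(BJ)/def2-SVP in the gas phase for the oxazol-2-yl member, 11.1 kcal/mol, is lower than that for the 4-(methoxycarbonyl)phenyl member, 17.1 kcal/mol. As for the size of the gap, the blind forecast of 1.5 kcal/mol for the gap by which the oxazol-2-yl member would lie below the other, both barriers taken in electronic energy above the separated molecules at ωB97M-V/def2-TZVP//B3LYP-D3(BJ)/def2-SVP in the gas phase, came out 4.5 kcal/mol too small. Read from one member to the other, the barrier in electronic energy above the separated molecules at ωB97M-V/def2-TZVP//B3LYP-D3(BJ)/def2-SVP in the gas phase of the 4-(methoxycarbonyl)phenyl member lies 6.0 kcal/mol above that of the oxazol-2-yl member.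

The group stands on C6. The bond to ask about next is C7-C6, and its partner N5-C8 comes with it in the same step. The optimised structures show lengths of 2.23 Å for C7-C6 and 2.39 Å for N5-C8 at the transition state of the oxazol-2-yl member and lengths of 2.26 Å for C7-C6 and 2.27 Å for N5-C8 at the transition state of the 4-(methoxycarbonyl)phenyl member. Bond orders are Wiberg bond orders in the IAO basis, at B3LYP-D3(BJ)/def2-SVP. The two members are about the same in the C7-C6 distance, the share of its change in bond order that C7-C6 has made and the share of its change in bond order that N5-C8 has made, all at the transition state. C7-C6 and N5-C8 are about equally far along at the transition state of the 4-(methoxycarbonyl)phenyl member, and the transition state is early in both members. The new bond N5-C8 joins the end nitrogen of the diazo unit to the carbon that bears the hydrogen. At this bond, N5-C8 at the transition state of the 4-(methoxycarbonyl)phenyl member, 2.27 Å, is shorter than that bond at the transition state of the oxazol-2-yl member, 2.39 Å.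

The drawn products are `[CH:8]1=[C:6](c2ncco2)[CH2:7][N:9]=[N:5]1` and `COC(=O)c1ccc([C:6]2=[CH:8][N:5]=[N:9][CH2:7]2)cc1`, each with the new five-membered ring in place. At the end of the path, the reaction energy in electronic energy between the separate, relaxed molecules of the two sides at ωB97M-V/def2-TZVP//B3LYP-D3(BJ)/def2-SVP in the gas phase for the oxazol-2-yl member, -61.7 kcal/mol, is lower than that for the 4-(methoxycarbonyl)phenyl member, -56.5 kcal/mol. Does the N5-C8 distance at the transition state go along with the barrier here?

In this pair the lower barrier in electronic energy above the separated molecules at ωB97M-V/def2-TZVP//B3LYP-D3(BJ)/def2-SVP in the gas phase goes with the longer N5-C8 distance at the transition state.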